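`CC(=O)c1ccc([C:5](=[O:9])[CH:6]=[C:2]=[O:1])cc1.CO[C:7]#[CH:8]`

The single change between the two structures is the group on C5: 4-acetylphenyl in `CC(=O)c1ccc([C:5](=[O:9])[CH:6]=[C:2]=[O:1])cc1`, pentafluorophenyl in `[O:1]=[C:2]=[CH:6][C:5](=[O:9])c1c(F)c(F)c(F)c(F)c1F`. The pentafluorophenyl group has fluorine on all five free ring carbons, including the two that flank the bond to C5; the 4-acetylphenyl group has hydrogen on those two and carries its acetyl group on the ring carbon opposite that bond. The partner in both reactions is `[CH:8]#[C:7]OC`, with the methoxy group on C7 and hydrogen on C8. Two bonds form, O9-C7 and C2-C8, and they close the ring of the product, `CO[c:7]1[cH:8][c:2](=[O:1])[cH:6][c:5](-c2ccc(C(C)=O)cc2)[o:9]1` for the 4-acetylphenyl member. O9 thus bonds to the carbon bearing the methoxy group, and C2 to the carbon bearing hydrogen. C5 is an end of neither new bond. It is bonded directly to O9, one end of O9-C7, and it lies two bonds from C2, through C6. The group thus stands on an atom next to one that gains a bond.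

How high is the barrier with each group? Does O9-C7, the new bond nearest the group, differ between the members at the transition state, and does C2-C8? For the energies, barriers are counted from the separated molecules; unless something else is named they are given in electronic energy, in the gas phase, at ωB97M-V/def2-TZVP//B3LYP-D3(BJ)/def2-SVP. Going from the pentafluorophenyl member to the 4-acetylphenyl member raises the barrier in electronic energy above the separated molecules at ωB97M-V/def2-TZVP//B3LYP-D3(BJ)/def2-SVP in the gas phase by 1.8 kcal/mol, from 7.7 kcal/mol to 9.5 kcal/mol.

Now the bond at O9, next to the changed carbon. For the progress of the bonds, bond orders are Wiberg bond orders in the IAO basis, at B3LYP-D3(BJ)/def2-SVP. The optimised structures show O9-C7 at 2.68 Å and C2-C8 at 2.15 Å at the transition state of the pentafluorophenyl member, alongside O9-C7 at 2.66 Å and C2-C8 at 2.11 Å at the transition state of the 4-acetylphenyl member. Set side by side, the two members are about the same in the O9-C7 distance, the mean share of their change in bond order that the two forming bonds have made and the synchronicity, all at the transition state. Then the bond at C2: C2-C8 at the transition state of the pentafluorophenyl member, 2.15 Å, is longer than that bond at the transition state of the 4-acetylphenyl member, 2.11 Å. Which of the two new bonds has come further in each member? At the transition state of the pentafluorophenyl member, O9-C7 is less advanced than C2-C8, and at the transition state of the 4-acetylphenyl member, O9-C7 is less advanced than C2-C8. Where on the path does the saddle point lie? The transition state is early in both members.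

And where does the step end, once the ring has closed? The reaction energy in electronic energy between the separate, relaxed molecules of the two sides at ωB97M-V/def2-TZVP//B3LYP-D3(BJ)/def2-SVP in the gas phase for the pentafluorophenyl member, -71.3 kcal/mol, and that for the 4-acetylphenyl member, -70.9 kcal/mol, are about the same. One further pair of barriers remains. The barrier in electronic energy above the separated molecules at B3LYP-D3(BJ)/def2-SVP in the gas phase for the pentafluorophenyl member, 1.2 kcal/mol, is lower than that for the 4-acetylphenyl member, 2.6 kcal/mol.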